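In `C[C:6](C#N)=[N+:9]=[N-:5].COC(=O)[C:3]#[N:8]>>COC(=O)[C:3]1=[N:8][N:5]=[N:9][C@@:6]1(C)C#N` the bonds to be made are C6-C3 and N5-N8, while C6-N9 and C3-N8 have to give up bond order and no bond has to break outright. The step drawn here, read from left to right, is a 1,3-dipolar cycloaddition of a diazo compound to a nitrile. The diazo compound `C[C:6](C#N)=[N+:9]=[N-:5]` carries its reacting chain as C6, N9 and N5. C6 is the carbon end and bears a methyl group and a cyano group, N9 is the central nitrogen with a formal positive charge, and N5 is the terminal nitrogen with a formal negative charge. C6-N9 and N9-N5 are both drawn as double bonds. The nitrile `COC(=O)[C:3]#[N:8]` reacts through its C3-N8 triple bond. C3 bears a methyl ester group, attached through the carbonyl carbon, and N8 is the terminal nitrogen and bears no further group. The cyano group on C6 is a second nitrile function, but none of its bonds changes in this step, and the same is true of the ester group. C6 and C3 are the two carbons that join, N5 and N8 the two nitrogens. At the saddle point the reacting atoms form a ring of five atoms. The product `COC(=O)[C:3]1=[N:8][N:5]=[N:9][C@@:6]1(C)C#N` has a new five-membered ring of two carbons and three nitrogens, closed by the new bonds C6-C3 and N5-N8. C6-N9 drops to a single bond, C3-N8 is drawn as a double bond, and N9-N5 is drawn double, as in the diazo compound. C6 now bears the methyl group, the cyano group, C3 and N9, and it is drawn as a single configuration. The formal charges on N9 and N5 are gone. Counted from the separated molecules: electronic energies, gas phase, geometries from B3LYP-D3(BJ)/def2-SVP throughout. At B3LYP-D3(BJ)/def2-SVP this step's barrier is 14.3 kcal/mol, at ωB97M-V/def2-TZVP 17.0 kcal/mol: a move by +2.7 kcal/mol. In its class, 44 steps computed alike, the same change comes to +3.5 kcal/mol in the median and to between +2.9 kcal/mol and +6.3 kcal/mol in eight of ten: this step lies under the lower end of that span. A next step of this class computed alike: its barrier at B3LYP-D3(BJ)/def2-SVP plus the class's median, give or take 2.8 kcal/mol, is what to expect at ωB97M-V/def2-TZVP: it held in eight of ten or more of these steps. On this step itself 14.3 kcal/mol with the median added gives 17.8 kcal/mol, 0.8 kcal/mol from the 17.0 kcal/mol at ωB97M-V/def2-TZVP: within that allowance; that allowance is the span's longer side: a step can lie beyond the nearer end of the span and within the allowance; without the median added the miss is 2.7 kcal/mol; this step is itself among the 44 steps counted.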